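What the forecaster could see were the drawn structures and the bonds that change; it could see no computed number. The step as drawn is `C(CBr)(=O)Nc1ccc(Cn2cnc3ncn[c:3](c32)[O-:1])cc1.Fc1ccc(cc1)[CH2:5][Br:8]>>c12ncn[c:3](c1n(Cc1ccc(cc1)NC(CBr)=O)cn2)[O:1][CH2:5]c1ccc(F)cc1.[Br-:8]`. As drawn, the step is an SN2 attack on an alkyl halide by an aryloxide. In the substrate, O1 bears the formal negative charge and is bonded to C3. The substrate holds a six-membered ring with two nitrogens, fused to a five-membered ring with two nitrogens. Its bromoacetamide group is the same on both sides of the arrow. In the fluorobenzyl bromide, C5 is a methylene carbon bonded to Br8 and to a ring with fluorine in the para position. O1-C5 forms, and C5-Br8 breaks.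

The forecaster reasoned that the charge on O1 would be strongly delocalized into the electron-poor ring system. It reasoned that O1 would therefore be a soft, weakly basic oxygen and that a real barrier should remain. The forecaster expected the large anion to bind the benzyl bromide firmly, and that contact should deepen the well beneath the barrier. The forecaster thought the ring on C5 would help by conjugating with the orbital developing there, and it judged bromide to be a good leaving group. The forecaster pictured a loose transition state with a flattened benzylic carbon. It expected O1-C5 to stay long because the nucleophile should be weak, and C5-Br8 should be clearly stretched.

OrbMol v2 (a neural network potential) provided both energies and geometries. For all that comes next, barriers start from the two partners' complex, as gas-phase electronic energy, unless noted. GFN2-xTB gave charges and Wiberg bond orders.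

How high is the step? The computation returns a 16.9 kcal/mol barrier. The blind guess of 12.0 kcal/mol for the barrier proved 4.9 kcal/mol too low. The path was followed from a single initial conformer.

Turning to charge, the substrate has given up charge at the saddle point, and the fluorobenzyl bromide has taken up charge at the transition state. The bonding around O1 and C5 comprises O1-C5 with a bond order of 0.30 at the transition state, C5-Br8 with a bond order of 0.48 and C3-O1 with a bond order of 1.36.

For the carbon-bromine bond, the optimised structures give C5-Br8 measuring 1.97 Å at the path's start and C5-Br8 measuring 2.48 Å at the saddle. The guess of 2.32 Å for C5-Br8 lay 0.16 Å too short. The carbon-oxygen bond appears with O1-C5 at 1.44 Å at the product end of the path and O1-C5 measuring 2.04 Å in the transition state. The guess of 2.03 Å for O1-C5 was 0.01 Å too short. The potential was built to copy ωB97M-V in def2-TZVPD.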